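The forecaster could see the two drawn structures, the list of bonds that change, the level of theory and the medium; it saw no energy, no length and no bond order. The reactant `C1[C@H:6]2[CH2:1][CH2:4][O:3][C@@H:7]12` is a three-membered carbon ring fused to a five-membered cyclic ether, and C6-C7 is the bond that both rings share. The product `C(/[CH:6]=[CH:1]\[CH3:4])[CH:7]=[O:3]` is an open chain with an aldehyde group at one side and an alkene in the middle. Set side by side, the two pictures demand four changes as drawn. C4-H1 forms. C1-H1 breaks. C6-C7 breaks, and C4-O3 breaks. In addition C6-C1 rises to a double bond and O3-C7 rises to a double bond. The six reacting atoms H1, C1, C6, C7, O3 and C4 form one ring at the saddle point.

The forecaster reasoned that moving a hydrogen from one carbon to another would be demanding, since no heteroatom helps to hold it between the two. It argued that the ether bond should be well stretched before the carbonyl group could begin to form, so that this stretching would supply a large part of the barrier. Against this, the forecaster thought that opening the three-membered ring should reduce the cost. It therefore expected a barrier that would be high but still accessible. For the geometry, the hydrogen was expected to sit somewhat closer to its old carbon than to its new one, because the forecaster pictured the accepting carbon as still held by oxygen. The forecaster held that the carbon-oxygen bond should be markedly stretched but still partly intact, because the carbonyl group could form only once the ring bond also loosened. The forecaster judged that bond making and bond breaking would be balanced, and it guessed a central transition state.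

The geometry comes next. In the reactant the calculation gives C1-H1 at 1.09 Å in the reactant as the data set optimised it, C6-C7 at 1.49 Å and C4-O3 at 1.42 Å. At the saddle point it gives 1.49 Å for C4-H1 and 1.23 Å for C1-H1 and 1.90 Å for C6-C7 and 2.12 Å for C4-O3 at the transition state. For the hydrogen between its two carbons, C1-H1 at the transition state, 1.23 Å, is shorter than C4-H1, 1.49 Å.

How far has each bond changed? In what comes now, by bond order is meant the Wiberg bond order in the IAO basis, by charge the IAO charge, at B3LYP-D3(BJ)/def2-SVP on the data set's geometries. The calculation finds that C4-H1 has made 33% of its change in bond order at the transition state, and C1-H1 has made 40% of its change in bond order. For the two bonds among the heavy atoms, C6-C7 has made 55% of its change in bond order, and C4-O3 has made 67% of its change in bond order. The two bonds that gain double-bond character appear as C6-C1 with a bond order of 1.27 and O3-C7 with a bond order of 1.47. Over the whole ring, the four forming and breaking bonds have made 48% of their change in bond order on average.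

Now the energies, for which a convention is needed: barriers are counted from the reactant as the data set optimised it; unless something else is named they are given in electronic energy with zero-point energy, in the gas phase, at ωB97X-D3/def2-TZVP. The energies at ωB97X-D3/def2-TZVP are those of the data set of Grambow, Pattanaik and Green; the set checked that the motion of the imaginary mode fits the bonds that change and reports no path followed down from the saddle point; bond orders, charges and any energy named at B3LYP-D3(BJ)/def2-SVP are ours, on the data set's geometries. The calculation gives a barrier of 67.6 kcal/mol in electronic energy with zero-point energy at ωB97X-D3/def2-TZVP in the gas phase (above the reactant as the data set optimised it). For the step as a whole it gives a reaction energy of -12.0 kcal/mol in electronic energy with zero-point energy at ωB97X-D3/def2-TZVP in the gas phase (between the two sides as the data set optimised them). The back reaction faces a reverse barrier of 79.5 kcal/mol in electronic energy with zero-point energy at ωB97X-D3/def2-TZVP in the gas phase (above the product as the data set optimised it).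

The verdicts can be taken one guess at a time. On the height of the barrier, the blind forecast of 52.0 kcal/mol for the barrier in electronic energy with zero-point energy at ωB97X-D3/def2-TZVP in the gas phase (above the reactant as the data set optimised it) came out 15.6 kcal/mol too low. On the bond to the accepting carbon, the blind forecast of 1.45 Å for C4-H1 at the transition state came out 0.04 Å too short, which counts as a hit. On the ether bond, the forecast of 2.00 Å for C4-O3 came out 0.12 Å too short, which counts as a hit. On the look of the saddle point, the blind forecast that the transition state would be central holds: the transition state is central.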